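Reading off the drawing: in `CC(=O)[N-:9][N+:7](C)=[CH2:6]` N9 carries an acetyl group and a formal negative charge, its neighbour N7 carries a methyl group and a formal positive charge, and C6 is a methylene end, double-bonded to N7. In `C[Se][CH:3]=[CH2:8]` C3 carries one hydrogen and a methylseleno group, and C8 is the methylene end of the alkene. Whole step as drawn: `CC(=O)[N-:9][N+:7](C)=[CH2:6].C[Se][CH:3]=[CH2:8]>>C[Se][C@@H:3]1[N:9](C(C)=O)[N:7](C)[CH2:6][CH2:8]1`. As drawn, from left to right, this step is a 1,3-dipolar cycloaddition of an azomethine imine to an alkene.

Note to self on the atoms: the azomethine imine is a chain of three atoms, C6, N7, N9, with N7 in the middle, and the alkene offers the two carbons C3 and C8. The ends of the chain are the atoms that bond. Two new bonds form: C6-C8 joins the two methylene ends, and N9-C3 joins the acetyl-bearing nitrogen to the carbon that carries selenium. C6-N7 drops to a single bond, and C8-C3 drops to a single bond. The nitrogen-nitrogen bond stays in place, and so do the acetyl group, the methyl group on N7 and the carbon-selenium bond at C3. The transition state of this step has the exo shape. New in `C[Se][C@H:3]1[CH2:8][CH2:6][N:7](C)[N:9]1C(C)=O` is a five-membered ring of C3, N9, N7, C6 and C8, with the formal charges gone: C3 is now a stereocentre bearing hydrogen, the methylseleno group, N9 and C8; N9 bears the acetyl group and N7 its methyl group; C6 and C8 are ring methylene carbons.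

Geometries from B3LYP-D3(BJ)/def2-SVP; on them electronic energies in the gas phase, barriers from the separated molecules. 15.5 kcal/mol at B3LYP/def2-SVP, 6.4 kcal/mol at B3LYP-D3(BJ)/def2-SVP: this step's barrier moves by -9.1 kcal/mol between the two. Of its class 95 steps are computed alike: for them that move has a median of -9.6 kcal/mol, and eight of ten lie between -10.3 kcal/mol and -8.2 kcal/mol: this step lies inside that span. For a next step of this class computed alike: add the class's median to the barrier at B3LYP/def2-SVP and allow for 1.4 kcal/mol: in eight of ten or more of these steps the sum lay that near the barrier at B3LYP-D3(BJ)/def2-SVP. On this step itself 15.5 kcal/mol with the median added gives 5.9 kcal/mol, 0.5 kcal/mol from the 6.4 kcal/mol at B3LYP-D3(BJ)/def2-SVP: within that allowance; without the median added the miss is 9.1 kcal/mol; this step is itself among the 95 steps counted.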